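`O=[C:9]=[CH:6]F.FC(F)(F)[CH:8]=[O:3]`

A fluorine atom and a hydrogen sit on C6, and a trifluoromethyl group and a hydrogen sit on C8, in the reaction as drawn: `O=[C:9]=[CH:6]F.FC(F)(F)[CH:8]=[O:3]>>O=[C:9]1[C@@H:6](F)[C@H:8](C(F)(F)F)[O:3]1`. The step drawn here, read from left to right, is a [2+2] cycloaddition of a ketene with a carbonyl compound to a beta-lactone.

What are the two molecules? The ketene is fluoroketene. Its C6 is double-bonded to C9, and C9 is double-bonded in turn to an oxygen that carries no label, so two double bonds stand in a row. The carbonyl compound is trifluoroacetaldehyde. Its C8 is double-bonded to O3, and the three fluorine atoms of its trifluoromethyl group stand on a carbon that carries no label.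

Which bonds are new? Two bonds form, both between the two molecules. C6-C8 is a new bond, and it joins the fluorine-bearing carbon of the ketene to the carbonyl carbon of the aldehyde. C9-O3 is a new bond as well, and it joins the central carbon of the ketene to the aldehyde oxygen.

What happens to the bonds already present? C6-C9 drops to a single bond. C8-O3 drops to a single bond. No bond breaks, and the atoms of each of these pairs stay joined.

What does the product hold that the reactants lack? It holds a four-membered ring of three carbons and one oxygen. In that ring, C9 bears the unlabelled carbonyl oxygen, C6 bears fluorine and hydrogen, and C8 bears the trifluoromethyl group and hydrogen. C6 and C8 are drawn as stereocentres, each with a defined configuration.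

Gas phase, electronic energies, barriers from the separated molecules; the geometries come from B3LYP-D3(BJ)/def2-SVP.

The barrier of this step: 12.3 kcal/mol at M06-2X/def2-TZVP; 11.1 kcal/mol at ωB97M-V/def2-TZVP; the move, -1.2 kcal/mol.

Eight of ten of the 357 steps of its class computed alike show a move between -1.3 kcal/mol and 0.0 kcal/mol, with a median of -0.9 kcal/mol: this step lies inside that span.

For a next step of this class computed alike: add the class's median to the barrier at M06-2X/def2-TZVP and allow for 0.9 kcal/mol: so near the sum came to the barrier at ωB97M-V/def2-TZVP in eight of ten or more of these steps.

For this step too the sum came within the allowance: 11.4 kcal/mol, 0.3 kcal/mol from its barrier at ωB97M-V/def2-TZVP.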